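Start with what the forecaster could see, and what not. It could see the two drawn structures, the list of bonds that change, and the question asked. It saw no energy, no distance, no charge from any calculation. You are in the same position for the next few minutes, so look at the drawing with me.

The starting material is `C=C(N)/[CH:6]=[CH:3]/[NH:4]CO`. N4 carries a hydroxymethyl group and one hydrogen, and it is already bonded to C3. C3 is doubly bonded to C6, and C6 carries a vinyl group that bears an amino group. The product is `C=C(N)[C@H:6]1[CH-:3][N@H+:4]1CO`. What is new? One bond only: N4-C6 forms. C3, C6 and N4 now make a ring of three atoms. As drawn, N4 has a formal positive charge, C3 a formal negative charge, and the C3-C6 link drops to a single bond.

How did the forecaster reason from there? The forecaster reasoned that the whole cost would fall on closing the smallest possible ring and on separating charge with no surroundings to pay it back. It reasoned that the amino-substituted vinyl group would make C6 a poor partner for the nitrogen lone pair. The forecaster thought the hydroxymethyl group would make that lone pair somewhat less available. It reasoned that the negative carbon C3 would find little support beyond the positive nitrogen next to it. The forecaster concluded that the product should lie high above the starting material, and that the transition state should therefore look like the product. On the same argument the new bond was expected to be close to its final length at the saddle point, and the barrier was expected to be high.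

Now to the calculation, geometry before energy. The path is simple to describe: the path has a single stage. At the saddle point the calculation gives a single imaginary frequency of 695i cm-1. How close have the two atoms come? The calculation gives an N4-C6 distance of 1.78 Å at the transition state, and the closed ring shows an N4-C6 distance of 1.49 Å at the product end of the path.

Before you read bond orders you need a convention: by bond order is meant the Wiberg bond order in the IAO basis, by charge the IAO charge, at B3LYP-D3(BJ)/def2-SVP. The calculation then gives N4-C6 with a bond order of 0.58 at the transition state, and N4-C6 has made 61% of its change in bond order. The other two sides of the ring appear as C3-C6 with a bond order of 1.25 and N4-C3 with a bond order of 0.94. Where does the charge sit? For the carbon being attacked the calculation gives -0.25 e on C6 at the reactant end of the path and 0.01 e on C6 at the transition state. For the nitrogen it gives -0.33 e on N4 at the reactant end of the path and -0.20 e on N4 at the transition state.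

Now the energies, and again a convention comes in front: what follows is electronic energy at ωB97M-V/def2-TZVP on geometries from B3LYP-D3(BJ)/def2-SVP in the gas phase wherever nothing else is named, with each barrier counted from the minimum at the reactant end of the path. How high does the ring product lie? The calculation gives a reaction energy of 64.9 kcal/mol in electronic energy between the minima at the two ends of the path at ωB97M-V/def2-TZVP//B3LYP-D3(BJ)/def2-SVP in the gas phase. And the climb to the saddle point? Here you have three functionals to look at: on this one geometry the barrier in electronic energy above the minimum at the reactant end of the path in the gas phase comes to 80.8 kcal/mol at B3LYP-D3(BJ)/def2-SVP, 80.4 kcal/mol at M06-2X/def2-TZVP and 79.3 kcal/mol at ωB97M-V/def2-TZVP.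

That leaves the three items the forecaster committed to, taken one by one. On the length of the new bond: the blind forecast of 1.85 Å for N4-C6 at the transition state came out 0.07 Å too long, which counts as a hit. On the position of the saddle point along the path: the blind forecast that the transition state would be late holds: this is a late transition state. On the barrier: the blind forecast of 52.0 kcal/mol for the barrier in electronic energy above the minimum at the reactant end of the path at ωB97M-V/def2-TZVP//B3LYP-D3(BJ)/def2-SVP in the gas phase came out 27.3 kcal/mol too low.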